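`C[C@@H]1[C@H](O)[CH2:5][O:7]1`

Start with the two atoms at the centre of this step and what sits around them. C5 is a methylene carbon bearing H5a and H5b, and O7 is the ring oxygen bonded to it. Here is the reaction as drawn: `C[C@@H]1[C@H](O)[CH2:5][O:7]1>>C[C@@H]1[C@H](O)[C-:5]=[O+:7]1.[H][H]`. A class means here the same pattern of bonds that form, break or change their order, between the same elements; its members are steps of two public data sets, computed anew.

What is the starting molecule? It is `C[C@H]1[O:7][CH2:5][C@H]1O`, a saturated ring of four atoms: three carbons and the oxygen O7. Walk round that ring from O7. On one side, O7 is bonded to C5. On its other side, O7 is bonded to a ring carbon bearing a methyl group and one hydrogen. C5 is bonded to the fourth ring atom, a carbon bearing a hydroxyl group and one hydrogen, and those two substituted carbons are bonded to each other, which closes the ring. So the hydroxyl group stands on the ring neighbour of C5, and the methyl group stands on the ring neighbour of O7. C5 itself carries hydrogens alone beyond its two ring bonds.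

Which bonds change? Two bonds break, C5-H5a and C5-H5b, and both belong to the same carbon. One bond forms, H5a-H5b, between the two hydrogens taken from C5, and that gives the small product, molecular hydrogen, `[H][H]`. And what is new in the other product, `C[C@H]1[O+:7]=[C-:5][C@H]1O`? O7-C5 rises to a double bond in the same step. C5 now bears no hydrogen and a formal negative charge, and O7 bears a formal positive charge.

Gas phase, electronic energies, barriers from the minimum at the reactant end of the path; the geometries come from B3LYP-D3(BJ)/def2-SVP. At M06-2X/def2-TZVP this step's barrier is 93.1 kcal/mol, at ωB97M-V/def2-TZVP 90.2 kcal/mol: a move by -2.9 kcal/mol. Eight of ten of the 75 steps of its class computed alike show a move between -3.0 kcal/mol and -2.5 kcal/mol, with a median of -2.8 kcal/mol: this step lies inside that span. A next step of this class computed alike: its barrier at M06-2X/def2-TZVP plus the class's median, give or take 0.3 kcal/mol, is what to expect at ωB97M-V/def2-TZVP: it held in eight of ten or more of these steps. On this step itself 93.1 kcal/mol with the median added gives 90.3 kcal/mol, 0.1 kcal/mol from the 90.2 kcal/mol at ωB97M-V/def2-TZVP: within that allowance; taken as it is, the barrier at M06-2X/def2-TZVP misses that at ωB97M-V/def2-TZVP by 2.9 kcal/mol; this step is one of the 75 steps counted.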